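Which bonds have to be made and broken in `CC(C)C[C:3]([C:4](C)=[O:10])=[C:2]=[O:1].C[C:5]#[CH:8]>>CC(C)C[c:3]1[c:4](C)[o:10][c:5](C)[cH:8][c:2]1=[O:1]`? As drawn, from left to right, this step is a [4+2] cycloaddition of an alpha-oxoketene with an alkyne to a 4H-pyran-4-one. O10-C5 and C2-C8 are the two bonds that form, and no pair of bonded atoms comes apart.

What sits at the reacting atoms? The alpha-oxoketene `C[C:4](=[O:10])[C:3](=[C:2]=[O:1])CC(C)C` has its ketene carbon C2 double-bonded to O1 and to C3. C3 carries an isobutyl group and the acetyl carbon C4, and O10 is the oxygen of that acetyl group. The alkyne `[CH:8]#[C:5]C` has a triple bond between C5 and C8. C5, the partner of O10, bears a methyl group, and C8, the partner of C2, bears a hydrogen.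

Which of the existing bonds change as drawn? C4-C3 rises to a double bond, O10-C4 drops to a single bond, C3-C2 drops to a single bond, and C5-C8 goes from a triple to a double bond.

What ring results? The product `C[c:5]1[cH:8][c:2](=[O:1])[c:3](CC(C)C)[c:4](C)[o:10]1` has a six-membered ring of O10, C5, C8, C2, C3 and C4, with O10 as its ring oxygen and O1 as the carbonyl oxygen on C2.

A solvent model enters by single points alone, on the geometries optimised in the gas phase; one level serves throughout, B3LYP-D3(BJ)/def2-SVP, and the energies are electronic; the zero of every barrier is the separated molecules. This step's barrier is 15.9 kcal/mol in the gas phase and 17.0 kcal/mol in a conductor-like polarizable continuum model of toluene, and the shift is +1.1 kcal/mol. Across the 277 steps counted in this class, this change of medium moves the barrier by +1.4 kcal/mol in the median; +0.8 kcal/mol to +1.8 kcal/mol covers eight of ten steps; this step is one of the counted; it lies within that span. If a further step of this class is in question, the class's rule gives that step's barrier in the conductor-like model of toluene as the one in the gas phase plus 1.4 kcal/mol; the margin on that is 0.6 kcal/mol (so far does the span reach from its median); the margin takes up the spread of the shift: how near a continuum model comes to a real solvent is another matter. Carried out on this step, the rule gives 15.9 kcal/mol plus 1.4 kcal/mol, that is 17.3 kcal/mol; computed in the conductor-like model of toluene, the barrier is 17.0 kcal/mol; the gap, 0.3 kcal/mol, lies inside the margin; without the 1.4 kcal/mol of the rule the gap is 1.1 kcal/mol.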